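`[OH-:6].CC[S@+:2](C)[CH3:5]`

Student: When somebody quotes "the barrier" for hydroxide attacking this sulfonium ion, which number do they mean?

Tutor: Begin with the bonds. O6-C5 forms and C5-S2 breaks, and these are the only two bonds that change. The reactants are the anion `[OH-:6]` and the cation `CC[S@+:2](C)[CH3:5]`. O6 carries the negative formal charge, S2 the positive one, and C5 is a methyl carbon on S2. The products, `[OH:6][CH3:5]` and `CC[S:2]C`, are both neutral as drawn. Two separate species meet at one saddle point. How high does that point lie? And how does the answer depend on the kind of energy in which it is counted?

A convention comes first: barriers are counted from the separated molecules; the geometries were optimised in that medium too; unless something else is named they are given in electronic energy, in a conductor-like polarizable continuum model of acetonitrile, at ωB97M-V/def2-TZVP//B3LYP-D3(BJ)/ma-def2-SVP (with p functions on hydrogen).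

Under that convention the calculation finds an 8.4 kcal/mol barrier in electronic energy above the separated molecules at ωB97M-V/def2-TZVP//B3LYP-D3(BJ)/ma-def2-SVP (with p functions on hydrogen) in a conductor-like polarizable continuum model of acetonitrile. That is the bare number, and each further kind of energy is a correction laid on the same saddle point.

The vibrations enter next: going from electronic energy to electronic energy with zero-point energy at B3LYP-D3(BJ)/ma-def2-SVP (with p functions on hydrogen) in a conductor-like polarizable continuum model of acetonitrile moves the barrier, counted from the separated molecules, by 0.4 kcal/mol, which counts as about the same. The thermal terms come after that, and going from electronic energy to enthalpy at B3LYP-D3(BJ)/ma-def2-SVP (with p functions on hydrogen) in a conductor-like polarizable continuum model of acetonitrile moves the barrier, counted from the separated molecules, by 0.1 kcal/mol, which counts as about the same.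

What happens on the way to a free energy? Here going from electronic energy to free energy (harmonic, 1 atm) at B3LYP-D3(BJ)/ma-def2-SVP (with p functions on hydrogen) in a conductor-like polarizable continuum model of acetonitrile raises the barrier, counted from the separated molecules, by 7.7 kcal/mol. The computed result is a 16.1 kcal/mol barrier in free energy (harmonic, 1 atm) above the separated molecules at ωB97M-V/def2-TZVP//B3LYP-D3(BJ)/ma-def2-SVP (with p functions on hydrogen) in a conductor-like polarizable continuum model of acetonitrile.

A free energy also depends on how the softest vibrations are handled. With the other treatment, going from electronic energy to free energy (low modes after Grimme, 1 atm) at B3LYP-D3(BJ)/ma-def2-SVP (with p functions on hydrogen) in a conductor-like polarizable continuum model of acetonitrile raises the barrier, counted from the separated molecules, by 8.1 kcal/mol.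

One choice remains, the standard state. It is the reference concentration or pressure that every species is assigned when its free energy is counted, and for dissolved species a fixed molar concentration is the usual choice in place of the pressure of an ideal gas. For the harmonic treatment, going from electronic energy to free energy (harmonic, 1 M) at B3LYP-D3(BJ)/ma-def2-SVP (with p functions on hydrogen) in a conductor-like polarizable continuum model of acetonitrile raises the barrier, counted from the separated molecules, by 5.8 kcal/mol. Which number, then, do you quote when someone asks for a free-energy barrier with the low modes treated after Grimme and a molar reference? For this saddle point it is a 14.6 kcal/mol barrier in free energy (low modes after Grimme, 1 M) above the separated molecules at ωB97M-V/def2-TZVP//B3LYP-D3(BJ)/ma-def2-SVP (with p functions on hydrogen) in a conductor-like polarizable continuum model of acetonitrile.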